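The question is how high the barrier of the step `C[N:8]1[C:7](=[O:9])[C:3](=O)[C:2](Cl)=[C:1]1C1CCC1>>C/[N:8]=[C:1](\C1CCC1)[C:2](Cl)=[C:3]=O.[C-:7]#[O+:9]` stands, and what that number depends on.

In the five-membered ring of the reactant, C7 carries the carbonyl oxygen O9 and is bonded to the ring nitrogen N8 and to C3, which carries a carbonyl oxygen of its own. N8 bears a methyl group and is also bonded to C1, which bears the cyclobutyl group. C2 stands between C1 and C3 and bears the chlorine. The bonds N8-C7 and C7-C3 break, and C7 leaves with O9. In the chain that remains, N8-C1 rises to a double bond, C3-C2 rises to a double bond and C2-C1 drops to a single bond.

As drawn, from left to right, this step is a loss of carbon monoxide from a pyrrole-2,3-dione to an imidoylketene.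

The forecaster reasoned that both bonds would break roughly synchronously. It thought the amide conjugation would be lost before the imine and ketene bonds could compensate. It expected the adjacent carbonyl pair to ease the climb. For the energy of the whole step, the forecaster argued that the product side gains the strong triple bond of carbon monoxide and gives up the amide conjugation and two sigma bonds. It reasoned that ketene and imine would be less stable per bond, so the step should end uphill.

For the numbers that come next, barriers are counted from the reactant at its lowest located minimum; unless something else is named they are given in electronic energy, in the gas phase, at ωB97M-V/def2-TZVP//B3LYP-D3(BJ)/def2-SVP. The calculation gives a barrier in electronic energy above the reactant at its lowest located minimum at ωB97M-V/def2-TZVP//B3LYP-D3(BJ)/def2-SVP in the gas phase that comes to 51.0 kcal/mol. The blind forecast of 40.0 kcal/mol for the barrier in electronic energy above the reactant at its lowest located minimum at ωB97M-V/def2-TZVP//B3LYP-D3(BJ)/def2-SVP in the gas phase lies 11.0 kcal/mol under the calculated value.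

The minimum at the reactant end of the path is a starting point of its own, and from it the path shows a barrier in electronic energy above the minimum at the reactant end of the path at ωB97M-V/def2-TZVP//B3LYP-D3(BJ)/def2-SVP in the gas phase that comes to 51.0 kcal/mol.

Next comes the level of theory. With the saddle point and the minima on both sides kept as optimised at B3LYP-D3(BJ)/def2-SVP, the barrier in electronic energy above the reactant at its lowest located minimum in the gas phase comes to 53.4 kcal/mol at B3LYP-D3(BJ)/def2-SVP, 51.0 kcal/mol at M06-2X/6-311+G(d,p), 58.2 kcal/mol at PBE0-D3(BJ)/def2-TZVP and 51.0 kcal/mol at ωB97M-V/def2-TZVP. Set against the geometry's own level, in electronic energy in the gas phase, the change from B3LYP-D3(BJ)/def2-SVP to M06-2X/6-311+G(d,p)//B3LYP-D3(BJ)/def2-SVP lowers the barrier, counted from the reactant at its lowest located minimum, by 2.4 kcal/mol. In the same comparison, in electronic energy in the gas phase, the change from B3LYP-D3(BJ)/def2-SVP to PBE0-D3(BJ)/def2-TZVP//B3LYP-D3(BJ)/def2-SVP raises the barrier, counted from the reactant at its lowest located minimum, by 4.8 kcal/mol.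

The medium comes last. Going from the gas phase to a conductor-like polarizable continuum model of acetonitrile at B3LYP-D3(BJ)/def2-SVP, in electronic energy, raises the barrier, counted from the reactant at its lowest located minimum, by 6.0 kcal/mol. With the second model of that solvent, going from the gas phase to the SMD (solvation model based on density) continuum model of acetonitrile at B3LYP-D3(BJ)/def2-SVP, in electronic energy, raises the barrier, counted from the reactant at its lowest located minimum, by 7.8 kcal/mol. Turning to the other solvent, going from the gas phase to a conductor-like polarizable continuum model of toluene at B3LYP-D3(BJ)/def2-SVP, in electronic energy, raises the barrier, counted from the reactant at its lowest located minimum, by 3.2 kcal/mol. With its second model, going from the gas phase to the SMD (solvation model based on density) continuum model of toluene at B3LYP-D3(BJ)/def2-SVP, in electronic energy, raises the barrier, counted from the reactant at its lowest located minimum, by 5.0 kcal/mol.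

The step has a reaction energy of 37.2 kcal/mol in electronic energy between the minima at the two ends of the path at ωB97M-V/def2-TZVP//B3LYP-D3(BJ)/def2-SVP in the gas phase. The path shows a reaction energy of 44.8 kcal/mol in electronic energy between the minima at the two ends of the path at B3LYP-D3(BJ)/def2-SVP in the gas phase. The calculation adds a reaction energy of 39.5 kcal/mol in electronic energy between the separate, relaxed molecules of the two sides at ωB97M-V/def2-TZVP//B3LYP-D3(BJ)/def2-SVP in the gas phase. The blind forecast of 12.0 kcal/mol for the reaction energy in electronic energy between the separate, relaxed molecules of the two sides at ωB97M-V/def2-TZVP//B3LYP-D3(BJ)/def2-SVP in the gas phase lies 27.5 kcal/mol under the calculated value.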